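`C[S@:2](=[O:5])[C@@:1](C)(CC1CCC1)[CH3:3]`

Bonds to make and break here: H3-O5, H3-C3 and C1-S2, with their heavy atoms labelled in `C[S@:2](=[O:5])[C@@:1](C)(CC1CCC1)[CH3:3]>>C[S:2][OH:5].C[C:1](CC1CCC1)=[CH2:3]`. The step drawn here, read from left to right, is a sulfoxide syn elimination. The reactant is a methyl sulfoxide: S2 carries a methyl group, O5 and the carbon C1, and it is drawn with a defined configuration. C1 has four partners: S2, a methyl group, the methyl carbon C3, and a methylene that links to a cyclobutane ring. H3 is one of the three hydrogens on C3. One molecule goes in and two come out. H3-C3 breaks and H3-O5 forms: H3 passes from C3 to O5, which is bonded to S2 in the same molecule. C1-S2 breaks, and that separates the sulfur part from the carbon skeleton. C3-C1 rises to a double bond, and S2-O5 drops to a single bond. The sulfur product is a sulfenic acid, with S2 bonded to its methyl group and to O5, and O5 bonded to the former H3. The other product is a terminal alkene: C3 is a methylene end, and C1 holds the methyl group and the methylene that leads to the cyclobutane ring. Barriers are heights above the reactant at its lowest located minimum; the geometries are those optimised in the gas phase, and a solvent model enters by single-point energies on them; the barriers told here are electronic energies, all at B3LYP-D3(BJ)/def2-SVP. For this step the calculation gives a barrier of 23.0 kcal/mol in the gas phase and of 24.1 kcal/mol in a conductor-like polarizable continuum model of toluene: the change of medium shifts the barrier by +1.1 kcal/mol. With 106 steps of this class counted, this change of medium moves the barrier by +1.1 kcal/mol in the median; +0.4 kcal/mol to +1.6 kcal/mol covers eight of ten steps; this step is one of the counted; it lies within that span. If a further step of this class is in question, the class's rule gives that step's barrier in the conductor-like model of toluene as the one in the gas phase plus 1.1 kcal/mol; the margin that goes with the estimate is 0.7 kcal/mol, the span's greatest distance from the median; the margin tells how well the one medium's barrier can stand in for the other's, nothing on the continuum model's accuracy; with 0.7 kcal/mol of margin on 1.1 kcal/mol, eight cases of ten share the sign of the shift, while its size runs from +0.4 kcal/mol to +1.6 kcal/mol. Put to this step, the rule gives 23.0 kcal/mol plus 1.1 kcal/mol, or 24.1 kcal/mol: to the tenth the barrier computed in the conductor-like model of toluene; with nothing added the gap would be 1.1 kcal/mol. With the geometries unchanged, a better level, ωB97M-V/def2-TZVP, gives this step a gas-phase barrier of 34.7 kcal/mol.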